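`CC(=O)[C:3](C)=[N+:6]=[N-:4].Cl[C:8]#[CH:7]>>CC(=O)[C@@:3]1(C)[N:6]=[N:4][C:8](Cl)=[CH:7]1`

`CC(=O)[C:3](C)=[N+:6]=[N-:4].N#C[C:8]#[CH:7]>>CC(=O)[C@@:3]1(C)[N:6]=[N:4][C:8](C#N)=[CH:7]1`

Taken from left to right as drawn, each of the two reactions is a 1,3-dipolar cycloaddition of a diazo compound to an alkyne.

Both reactions start from the same diazo compound, in which C3 carries a methyl group and an acetyl group and is bonded to N6, with N4 at the end of the chain; N6 bears a positive and N4 a negative formal charge. The second molecule on the left-hand side of each reaction is a terminal alkyne, with a triple bond C7-C8 and a hydrogen on C7. The right-hand side of each reaction is one molecule, a five-membered ring of C3, N6, N4, C8 and C7. Two new bonds close this ring: C3-C7 forms and N4-C8 forms. C3-N6 drops to a single bond, and C7-C8, a triple bond on the left-hand side, is a double bond on the right-hand side. The formal charges on N6 and N4 are gone, and the drawing breaks no bond outright. The one group that is changed stands on C8: a chloro group in the chloro member, a cyano group, bonded through its carbon, in the cyano member. On the left-hand side, C8 is an alkyne carbon; on the right-hand side, it is a ring carbon bonded to N4 and C7. In both members and on both sides, the group sits directly on an atom whose bonds change.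

Lower means more negative or less positive, and a lower member is named only where the two differ by more than 1.0 kcal/mol; structures are not part of the comparison: reactants and products are those optimised at B3LYP-D3(BJ)/def2-SVP for both levels; gas phase and electronic energy are common to the four reaction energies; both reaction energies are defined alike: the difference between the separate, relaxed molecules of the two sides, with the left-hand side subtracted. The chloro member's reaction energy at M06-2X/def2-TZVP amounts to -48.9 kcal/mol, the cyano member's to -43.4 kcal/mol; the chloro member's reaction energy is the lower of the two, by 5.5 kcal/mol. Taken at ωB97M-V/def2-TZVP, the reaction energy is -54.8 kcal/mol in the chloro member's case and -49.1 kcal/mol in the cyano member's, so that the chloro member lies 5.7 kcal/mol lower. On paper, the cyano member's reaction forwards and the chloro member's backwards add up to an exchange, whose energy is the cyano member's reaction energy less the chloro member's. The shifts from M06-2X/def2-TZVP to ωB97M-V/def2-TZVP are -5.9 kcal/mol (the chloro member) and -5.7 kcal/mol (the cyano member); that takes the difference from +5.5 kcal/mol to +5.7 kcal/mol: a change of 0.2 kcal/mol. Within the class (566 counted pairs from 491 reactions), 0.4 kcal/mol is the median size of a difference's change, 5.2 kcal/mol that of a reaction energy's shift; in eight pairs out of ten the change is 0.7 kcal/mol or less; of 446 pairs with a lower member at M06-2X/def2-TZVP, that member is still the lower at ωB97M-V/def2-TZVP in 436, the other one in none, and the call is too close in 10; this pair was itself counted for the class. In the case of one more pair from this class, take the difference at ωB97M-V/def2-TZVP to be its value at M06-2X/def2-TZVP: within 0.7 kcal/mol of that value eight times out of ten; in 436 of the 446 ranked pairs the lower member stays the same; one reaction energy alone shifts by 5.2 kcal/mol in the median, at least double the 0.4 kcal/mol of a difference; the counts compare one setting with the other and give no verdict on either level. This pair: a change of 0.2 kcal/mol in the difference, within the 0.7 kcal/mol that covers eight pairs in ten; the ranking is the same both times: the chloro member lies lower at M06-2X/def2-TZVP and at ωB97M-V/def2-TZVP.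

How often such an estimate holds was counted on some computed cases of the class; for further cases it may hold less often.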